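`Cc1ccc(/[CH:1]=[CH:2]/[C:3](C)(C)[S:6][C:5]#[N:8])cc1`

One group separates the two substrates: the aryl group on C1, which is 4-methylphenyl in one member and pentafluorophenyl in the other. The 4-methylphenyl member reacts as drawn in `Cc1ccc(/[CH:1]=[CH:2]/[C:3](C)(C)[S:6][C:5]#[N:8])cc1>>Cc1ccc([C@H:1]([CH:2]=[C:3](C)C)[N:8]=[C:5]=[S:6])cc1`, and its partner, with that one group exchanged, is `C[C:3](C)(/[CH:2]=[CH:1]/c1c(F)c(F)c(F)c(F)c1F)[S:6][C:5]#[N:8]`. Reading the drawing, N8-C1 forms and S6-C3 breaks in the same step. In that step C2-C1 drops to a single bond and C5-N8 to a double bond, while C3-C2 and C5-S6 each rise to a double bond. The varied group sits directly on C1, an atom that gains a bond; C3, the atom that loses one, lies beyond C2.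

What has to be known? Does a change on C1 move the barrier at all, and in which direction? Does it reach the bond at C1, the bond at C3, or both? Where does each step end?

Before any energy can be read, the terms have to be fixed: unless the sentence names something else, read every energy as electronic energy at ωB97M-V/def2-TZVP on geometries from B3LYP-D3(BJ)/def2-SVP in the gas phase and every barrier as measured from the reactant at its lowest located minimum. Starting from the two reactants, from the pentafluorophenyl member to the 4-methylphenyl member the barrier in electronic energy above the reactant at its lowest located minimum at ωB97M-V/def2-TZVP//B3LYP-D3(BJ)/def2-SVP in the gas phase goes down by 1.9 kcal/mol, from 24.1 kcal/mol to 22.2 kcal/mol.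

A barrier is one number, and it leaves the structures unseen. What does each saddle point look like? In the calculation the reacting atoms form a ring of six atoms in each member. For any talk of how far a bond has come, bond orders are Wiberg bond orders in the IAO basis, at B3LYP-D3(BJ)/def2-SVP.

The group stands on C1. The bond to ask about next is N8-C1. The 4-methylphenyl member has lengths of 2.18 Å for N8-C1 and 3.03 Å for S6-C3 at the transition state of the 4-methylphenyl member, and the pentafluorophenyl member has lengths of 2.16 Å for N8-C1 and 2.97 Å for S6-C3 at the transition state of the pentafluorophenyl member. How do the two compare at this bond and in overall progress? The two members are about the same in the N8-C1 distance, the mean share of their change in bond order that the two forming and breaking bonds have made and the synchronicity, all at the transition state.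

Has the change on C1 reached the breaking bond at C3? S6-C3 at the transition state of the 4-methylphenyl member, 3.03 Å, is longer than that bond at the transition state of the pentafluorophenyl member, 2.97 Å.

Within each member, which of the two bonds has come further? At the transition state of the 4-methylphenyl member, N8-C1 is less advanced than S6-C3, and at the transition state of the pentafluorophenyl member, S6-C3 is further along than N8-C1. And where on the path does each saddle point stand? The transition state is central in both members.

Where does each step end? The reaction energy in electronic energy between the reactant and the product, each at its lowest located minimum at ωB97M-V/def2-TZVP//B3LYP-D3(BJ)/def2-SVP in the gas phase for the pentafluorophenyl member, -0.8 kcal/mol, and that for the 4-methylphenyl member, -1.6 kcal/mol, are about the same.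

One check remains: does the gap between the members hang on the method used for the energies? The barrier in electronic energy above the reactant at its lowest located minimum at B3LYP-D3(BJ)/def2-SVP in the gas phase for the 4-methylphenyl member, 13.3 kcal/mol, is lower than that for the pentafluorophenyl member, 14.9 kcal/mol.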